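How high is the barrier when the outer benzene ring swings round in this molecule? Let us begin with the drawing, and read it slowly: `c1(NC(=O)c2c[n:4][n:8]([c:1]2[CH3:2])-[c:3]2[cH:9]ccc[c:5]2[F:6])ccc2ccccc2n1`. At its centre sits a five-membered aromatic ring holding two bonded nitrogen atoms, N4 and N8. N8 carries the benzene ring through the single bond N8-C3. Further round the five-membered ring, the carbon bonded to C1 bears an amide, and the amide nitrogen leads on to a quinoline, attached at the carbon beside its ring nitrogen. Energies and geometries come from a neural network potential, OrbMol v2. Now pick out the part that moves: the benzene ring turns on N8-C3 as its axis, with the five-membered ring on the other end of that bond. No bond forms or breaks: this is a turn about the bond linking two aromatic rings, by way of the flat form. Next to the axis, N4 is bare, C1 bears a methyl group, C9 bears a hydrogen and C5 bears a fluorine. The drawing leaves several things open. Which atoms pass each other as the ring goes through? How near do they come? How far does the ring turn from one minimum to the other? Does the axis stretch, and does the angle at N8 open? Let us take these in turn. In the flat form C1 lines up with C9, and N4 with C5. At the transition state the twist about N8-C3 comes to 1°; it is about 70° in the first minimum and about 85° in the second minimum. The dihedral angle C1-N8-C3-C5 measures -179° in the transition state. Where C1 passes C9, H2···H9 closes to 2.01 Å at the saddle point. Where N4 passes C5, the nearest approach is N4···F6 at 2.55 Å. N8-C3 is 1.42 Å in the first minimum, 1.43 Å in the transition state and 1.42 Å in the second minimum. The angle C1-N8-C3 passes from 127° in the first minimum to 131° in the transition structure and to 127° in the second minimum. The potential was fitted to ωB97M-V in def2-TZVPD. With the shapes in hand, we can walk the same path again for its energies. Barriers count from the first minimum, as gas-phase electronic energy. The way from the first minimum up to the transition state meets an 8.9 kcal/mol barrier. A single starting conformer underlies the barrier. The end lies at 0.1 kcal/mol against the start, which counts as level. One last remark concerns the direction of the turn, and it belongs with your answer. Only this passage was computed, not the one that brings C1 past C5.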